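In `C[O:7][C:3]1(N)C[O:9][CH2:2]1>>C[O:7][CH2:2][C@:3]1(N)C[O:9]1`, the bonds to be made are C3-O9 and C2-O7, and the bonds to be broken are C3-O7 and C2-O9. In this step two carbon-oxygen bonds form and two carbon-oxygen bonds break; the steps of its class, steps that start from one molecule, taken from two public data sets and computed anew, all share this pattern of bonds between the same elements. The class takes in which changing bonds share an atom and leaves out all else in a structure; in size the members go up to 9 non-hydrogen atoms.

What is the reactant? It is a saturated ring of four atoms: three carbons and the oxygen O9. C3 and O9 stand opposite each other in this ring. C2 links them along one side, and an unlabelled methylene carbon links them along the other.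

What sits at the reacting atoms? C3 has no hydrogen. Beyond its two ring neighbours it carries an amino group and a methoxy group, whose oxygen is O7. C2 is a methylene carbon with two hydrogens, bonded to C3 and to O9. O9 is an ether oxygen between C2 and the unlabelled methylene carbon. The molecule has no formal charge.

What is new in the product? The new bond C3-O9 closes a three-membered ring of C3, O9 and the unlabelled methylene carbon. The new bond C2-O7 places the methoxy group on C2, which now stands outside the ring. C3 bears four different groups and is drawn with a defined configuration.

What do the reacting atoms form at the saddle point? There C3, O9, C2 and O7 form a ring of four atoms.

Barriers from the minimum at the reactant end of the path, in electronic energy, in the gas phase, on geometries optimised at B3LYP-D3(BJ)/def2-SVP. 72.7 kcal/mol at B3LYP-D3(BJ)/def2-SVP, 78.8 kcal/mol at ωB97M-V/def2-TZVP: this step's barrier moves by +6.1 kcal/mol between the two. Eight of ten of the 127 steps of its class computed alike show a move between +0.9 kcal/mol and +5.3 kcal/mol, with a median of +3.4 kcal/mol: this step lies over the upper end of that span. For a next step computed alike expect the barrier at ωB97M-V/def2-TZVP within 2.5 kcal/mol of its barrier at B3LYP-D3(BJ)/def2-SVP plus the class's median: the sum lay that near in eight of ten or more of the steps counted. This step's own two misses: 6.1 kcal/mol with nothing added, 2.7 kcal/mol with the median added (76.1 kcal/mol against 78.8 kcal/mol); the second is outside the allowance. This step is one of the 127 steps counted.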